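Which groups sit at the reacting atoms? The drawing answers that: `Br[c:8]1[cH:7][cH:2]o[cH:9]1.N#C/[CH:6]=[CH:1]/C(F)(F)F>>N#C[C@@H:6]1[C@@H:2]2O[C@@H:9]([C:8](Br)=[CH:7]2)[C@H:1]1C(F)(F)F`. The five-membered ring holds one oxygen, flanked by C2 and C9, and each of those two carbons bears a hydrogen. The bromine stands on C8, next to C9. In the open-chain partner, C6 bears the cyano group and C1 the trifluoromethyl group. As drawn, from left to right, this step is a Diels-Alder reaction. Two bonds must form, C2-C6 and C9-C1. C6-C1 drops to a single bond, C7-C8 gains double-bond character, and the oxygen remains as a bridge between C2 and C9.

What can be judged from the structures alone? The forecaster reasoned that the cyano and trifluoromethyl groups should lower the acceptor orbital of the alkene and make it a good partner for the ring. It also expected the ring to pay for a lost stabilisation on reaction. That cost should keep the barrier up and should limit the energy released.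

What has to be fixed before any number can test that? The terms of the count. What follows is electronic energy at ωB97M-V/def2-TZVP on geometries from B3LYP-D3(BJ)/def2-SVP in the gas phase wherever nothing else is named, with each barrier counted from the separated molecules. The calculation arrives at a barrier of 15.7 kcal/mol in electronic energy above the separated molecules at ωB97M-V/def2-TZVP//B3LYP-D3(BJ)/def2-SVP in the gas phase. The blind forecast of 19.0 kcal/mol for the barrier in electronic energy above the separated molecules at ωB97M-V/def2-TZVP//B3LYP-D3(BJ)/def2-SVP in the gas phase came out 3.3 kcal/mol too high.

From where should the count start? The two partners also form a complex, and that minimum is a zero of its own. The saddle point then stands at a barrier of 21.2 kcal/mol in electronic energy above the complex of the two partners at ωB97M-V/def2-TZVP//B3LYP-D3(BJ)/def2-SVP in the gas phase. How far apart do the two zeros lie with the method of the optimisation? Counted from the complex of the two partners the barrier in electronic energy at B3LYP-D3(BJ)/def2-SVP in the gas phase is 7.5 kcal/mol higher than counted from the separated molecules. One caution: in a basis of this size each partner borrows the other's basis functions once the two are close, which lowers the complex and the transition state by a few kcal/mol against the separated molecules (basis-set superposition).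

Does the height depend on the method? The geometries stay fixed while the energy is worked out anew. The barrier in electronic energy above the separated molecules in the gas phase, always with the saddle point and the minima on both sides as optimised at B3LYP-D3(BJ)/def2-SVP, comes to 11.7 kcal/mol at B3LYP-D3(BJ)/def2-SVP, 20.6 kcal/mol at B3LYP/6-31G(d), 10.8 kcal/mol at B3LYP-D3(BJ)/6-31G(d), 16.6 kcal/mol at B3LYP-D3(BJ)/def2-TZVP and 15.7 kcal/mol at ωB97M-V/def2-TZVP. How large is each shift against the method of the geometries? Set against B3LYP-D3(BJ)/def2-SVP, B3LYP/6-31G(d)//B3LYP-D3(BJ)/def2-SVP raises the barrier, counted from the separated molecules, by 8.9 kcal/mol, both in electronic energy in the gas phase. Next, set against B3LYP-D3(BJ)/def2-SVP, B3LYP-D3(BJ)/6-31G(d)//B3LYP-D3(BJ)/def2-SVP moves the barrier, counted from the separated molecules, by 0.9 kcal/mol, which counts as about the same, both in electronic energy in the gas phase. The third comparison is this one: set against B3LYP-D3(BJ)/def2-SVP, B3LYP-D3(BJ)/def2-TZVP//B3LYP-D3(BJ)/def2-SVP raises the barrier, counted from the separated molecules, by 5.0 kcal/mol, both in electronic energy in the gas phase.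

One question on the barrier remains: what does a surrounding continuum do to it? For toluene, going from the gas phase to a conductor-like polarizable continuum model of toluene at B3LYP-D3(BJ)/def2-SVP, in electronic energy, moves the barrier, counted from the separated molecules, by 0.5 kcal/mol, which counts as about the same. The second model of toluene tells its own story: going from the gas phase to the SMD (solvation model based on density) continuum model of toluene at B3LYP-D3(BJ)/def2-SVP, in electronic energy, moves the barrier, counted from the separated molecules, by 0.1 kcal/mol, which counts as about the same. For acetonitrile, going from the gas phase to the SMD (solvation model based on density) continuum model of acetonitrile at B3LYP-D3(BJ)/def2-SVP, in electronic energy, lowers the barrier, counted from the separated molecules, by 1.3 kcal/mol.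

Where does the step lead? The blind forecast of -12.0 kcal/mol for the reaction energy in electronic energy between the separate, relaxed molecules of the two sides at ωB97M-V/def2-TZVP//B3LYP-D3(BJ)/def2-SVP in the gas phase came out 6.1 kcal/mol too high. The two sides show a reaction energy in electronic energy between the separate, relaxed molecules of the two sides at ωB97M-V/def2-TZVP//B3LYP-D3(BJ)/def2-SVP in the gas phase that comes to -18.1 kcal/mol. The path has a reaction energy in electronic energy between the minima at the two ends of the path at ωB97M-V/def2-TZVP//B3LYP-D3(BJ)/def2-SVP in the gas phase that comes to -12.6 kcal/mol. It also has a reaction energy in electronic energy between the minima at the two ends of the path at B3LYP-D3(BJ)/def2-SVP in the gas phase that comes to -6.2 kcal/mol.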